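The question is how far this step has come at its saddle point, and where that places it among the steps of its class.

At the reactant end of the path, before any bond has started to change, there stand two separate molecules, `[CH2:8]=[S+:7][O-:3]` and `C[C:5](C)=[CH:2]C(F)(F)F`, and the other end of the path is `C[C:5]1(C)[CH2:8][S:7][O:3][C@H:2]1C(F)(F)F`. The step drawn here, read from left to right, is a 1,3-dipolar cycloaddition of a sulfine (a thiocarbonyl oxide) to an alkene.

In the sulfine, C8 is a methylene end: it bears two hydrogens and is joined by a double bond to S7. S7 carries a formal positive charge and is joined by a single bond to O3. O3 carries a formal negative charge and has no other neighbour. The three atoms thus make an open chain, with carbon at one end and oxygen at the other.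

In the alkene, the double bond runs between C5 and C2. C5 bears two methyl groups and no hydrogen. C2 bears one hydrogen and a trifluoromethyl group, whose carbon holds three fluorines and stands directly on C2. The two ends of this double bond therefore carry different groups.

Two bonds form. C8-C5 joins the methylene end of the sulfine to the carbon with the two methyl groups. O3-C2 joins the oxygen of the sulfine to the carbon with the trifluoromethyl group. C8-S7 drops to a single bond, and C5-C2 drops to a single bond. S7-O3 is drawn as a single bond on both sides, and none of the bonds breaks as drawn. The formal charges on S7 and O3 are absent from the drawn product.

The product is a ring of five atoms, running C5, C8, S7, O3, C2 and back to C5. In it, C5 holds four carbons: its two methyl groups, C8 and C2. C2 holds its hydrogen, its trifluoromethyl group, O3 and C5, and it is drawn as a stereocentre. S7 stands between C8 and O3 and is neutral.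

At the saddle point the reacting atoms form a ring of five atoms, and the shape of the transition state is endo.

Energies are electronic, at B3LYP-D3(BJ)/def2-SVP in the gas phase, counted from the complex of the two partners; how far a bond has come means the share made of its change in Wiberg bond order between the path's two ends. 18.5 kcal/mol up to the saddle point, -36.3 kcal/mol from end to end of the path. The saddle point in numbers: C8-C5 2.20 Å (bond order 0.38) and O3-C2 2.18 Å (bond order 0.31). There the two forming bonds have come 35% of their way on the mean; in its class, 299 steps computed alike, the median is 37% and eight of ten lie between 33% and 39%: this step lies inside that span. Halved at the median of their reaction energies, -30.6 kcal/mol, these steps show a median of 36% at the saddle points of the more downhill half and of 38% in the other half: in this class the bonds have come less far at the saddle points of the more downhill steps; this step is of the more downhill half. Three classes computed alike, in the order of their median reaction energies, each with that median and with the median of how far the bonds have come at its saddle points: 258 steps of the kind a 1,3-dipolar cycloaddition of an azomethine ylide to an alkene: -43.0 kcal/mol, 27%; this step's own class, 299 steps: -30.6 kcal/mol, 37%; 42 steps of the kind a Chugaev elimination: +2.6 kcal/mol, 45%. Eight of ten or more of the steps of this step's class keep within 4 points of its median; allow for as much on a next step of the class; less far the more downhill that next step is. A basis as small as def2-SVP describes oxidised sulfur poorly. On the same geometries the more reliable ωB97M-V/def2-TZVP gives this step a barrier of 28.2 kcal/mol and a reaction energy of -29.1 kcal/mol. At ωB97M-V/def2-TZVP the median reaction energy for this step's class would be about -27 kcal/mol in place of -30.6 kcal/mol. At ωB97M-V/def2-TZVP the median reaction energy for the 1,3-dipolar cycloaddition of an azomethine ylide to an alkene would be about -52 kcal/mol in place of -43.0 kcal/mol.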